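In the reaction as drawn, `[Cl:8][C:9][Cl:2].COC(OC)[C:3]#[CH:1]>>COC(OC)[C:3]1=[CH:1][C@:9]1([Cl:8])[Cl:2]`, two chlorine atoms, Cl8 and Cl2, sit on C9, one hydrogen sits on C1, and a dimethoxymethyl group sits on C3. As drawn, from left to right, this step is an addition of a singlet carbene to an alkyne (a cyclopropene forms). The left side holds two molecules. One is the carbene `[Cl:8][C:9][Cl:2]`, whose carbon C9 has the two chlorines as its only neighbours. The other is the alkyne `[CH:1]#[C:3]C(OC)OC`, in which C1 is the end carbon of the triple bond and C3 is its inner carbon. The carbon attached to C3 bears one hydrogen and two methoxy groups, each joined through its oxygen. The right side holds one molecule, `COC(OC)[C:3]1=[CH:1][C:9]1([Cl:8])[Cl:2]`, which contains a three-membered carbon ring. Two bonds are new on the product side, C9-C1 and C9-C3, and both join the carbene carbon to the alkyne carbons. No bond is gone as drawn. C1-C3 is drawn as a triple bond in the alkyne and as a double bond in the product. In the product, C9 has four neighbours: C1, C3, Cl8 and Cl2. The comparison is of electronic energies in the gas phase; reaction energies are differences between the separate, relaxed molecules of the two sides; the geometries come from B3LYP-D3(BJ)/def2-SVP and stay the same at both levels. For this step the calculation gives a reaction energy of -69.0 kcal/mol at M06-2X/def2-TZVP and of -66.4 kcal/mol at ωB97M-V/def2-TZVP, a shift of +2.6 kcal/mol. In this class, with 239 steps counted, the median shift is +2.7 kcal/mol, with eight of ten between +1.9 kcal/mol and +3.4 kcal/mol; this step is among those counted and lies inside that span. On a further step of the class, the class's rule gives its reaction energy at ωB97M-V/def2-TZVP as the one at M06-2X/def2-TZVP plus 2.7 kcal/mol; the margin is 0.8 kcal/mol (how far the span above reaches from its median); what the margin covers is the shift's spread among the counted steps, not the error of either level. On this step: -69.0 kcal/mol plus 2.7 kcal/mol gives -66.3 kcal/mol; the calculation at ωB97M-V/def2-TZVP has -66.4 kcal/mol; 0.1 kcal/mol apart, inside the margin.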